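The bonds to be made and broken are read from `[CH3:1][OH:5].CC(C)CC/[CH:2]=[N:8]/C>>[CH2:1]=[O:5].CC(C)CC[CH2:2][NH:8]C`: H1-C2 and H5-N8 form, H1-C1 and O5-H5 break. The step drawn here, read from left to right, is an uncatalysed transfer of two hydrogens from an alcohol to an imine.

The alcohol is methanol, `[CH3:1][OH:5]`. Its single carbon, C1, carries three hydrogens, H1 among them, and is joined to O5, which carries H5. The imine is `C/[N:8]=[CH:2]/CCC(C)C`, with its double bond between C2 and N8. C2 bears one hydrogen and a chain of two methylene groups that ends in an isopropyl group. N8 bears a methyl group and no hydrogen, and the chain and this methyl group are drawn on opposite sides of the double bond. Neither molecule contains a ring, and no atom in either carries a formal charge.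

The labels pair the atoms up across the two molecules. The carbon of the alcohol gives a hydrogen to the carbon of the imine, and the oxygen of the alcohol gives its hydrogen to the nitrogen of the imine. C1-O5 rises to a double bond, and C2-N8 drops to a single bond. The chain beyond C2 and the methyl group on N8 appear in none of the bond changes. The products are formaldehyde, `[CH2:1]=[O:5]`, with two hydrogens remaining on C1, and the secondary amine `C[NH:8][CH2:2]CCC(C)C`, in which C2 now bears two hydrogens and N8 bears one.

Both barriers are electronic energies in the gas phase, counted from the separated molecules, on geometries from B3LYP-D3(BJ)/def2-SVP. -5.6 kcal/mol: by so much this step's barrier moves from B3LYP/def2-SVP, 24.6 kcal/mol, to B3LYP-D3(BJ)/def2-SVP, 19.0 kcal/mol. The class's own record, 31 steps computed alike: a median move of -6.7 kcal/mol, eight of ten from -9.0 kcal/mol to -5.8 kcal/mol: this step lies over the upper end of that span. A next step of this class computed alike: its barrier at B3LYP/def2-SVP plus the class's median, give or take 2.3 kcal/mol, is what to expect at B3LYP-D3(BJ)/def2-SVP: it held in eight of ten or more of these steps. For this step the sum is 17.9 kcal/mol and the barrier at B3LYP-D3(BJ)/def2-SVP 19.0 kcal/mol: 1.1 kcal/mol apart, within the allowance. This step's barrier is better taken from ωB97M-V/def2-TZVP, which on the same geometries gives 29.5 kcal/mol.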